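`C[Si](C)(C)C[C@@H:1]1[CH2:6][O:5][C:7]1=O`

Here is a four-membered lactone with a silicon-bearing side chain: what happens to its bonds in this step, and what barrier does the calculation give?

Start with what sits on the reacting atoms as drawn: C1 carries one hydrogen and a trimethylsilylmethyl group, C6 is a methylene carbon with two hydrogens, and C7 carries a carbonyl oxygen, in `C[Si](C)(C)C[C@@H:1]1[CH2:6][O:5][C:7]1=O>>C[Si](C)(C)C[CH:1]=[C:7]=O.[CH2:6]=[O:5]`.

The step drawn here, read from left to right, is a [2+2] cycloreversion of a beta-lactone to a ketene and a carbonyl compound.

The reactant `C[Si](C)(C)C[C@@H:1]1[CH2:6][O:5][C:7]1=O` holds one ring of four atoms. Going round it, one meets C1, C6, O5 and C7, and then C1 again. O5 is the ring oxygen, bonded to C6 and to C7, while the second oxygen stands outside the ring, doubly bonded to C7. No ring atom other than C1 carries a carbon substituent. C1 is the one stereocentre of the molecule, and it lies directly next to the carbonyl carbon C7. The silicon atom stands one carbon away from C1: the methylene group of the side chain links the two, and silicon also bears three methyl groups. No bond at silicon changes in this step.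

Two ring bonds break, C1-C6 and O5-C7, and they are opposite edges of the ring. The other two edges stay as links between their atoms: C1-C7 rises to a double bond, and C6-O5 rises to a double bond. The products are the ketene `C[Si](C)(C)C[CH:1]=[C:7]=O`, in which C1 bears its hydrogen and the side chain and is no longer a stereocentre, and formaldehyde, `[CH2:6]=[O:5]`, made of C6 and O5.

Counted from the reactant at its lowest located minimum: electronic energies, gas phase, geometries from B3LYP-D3(BJ)/def2-SVP throughout. Between B3LYP-D3(BJ)/def2-SVP and ωB97M-V/def2-TZVP this step's barrier moves by +4.3 kcal/mol: from 56.1 kcal/mol to 60.4 kcal/mol. For that change the class's median is +5.4 kcal/mol over 161 steps computed alike; eight of ten lie between +3.5 kcal/mol and +7.9 kcal/mol; this step lies inside that span. A next step of this class computed alike: its barrier at B3LYP-D3(BJ)/def2-SVP plus the class's median, give or take 2.5 kcal/mol, is what to expect at ωB97M-V/def2-TZVP: it held in eight of ten or more of these steps. Held against this step: the sum, 61.5 kcal/mol, lies 1.1 kcal/mol from the barrier at ωB97M-V/def2-TZVP, 60.4 kcal/mol: inside the allowance.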